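Note to self, groups first, straight off the drawing: `C/[N:2]=[C:4](C)/[CH:3]=[C:8](/C)[O:6][C:7](=O)c1ccncc1>>C[N:2](/[C:4](C)=[CH:3]\[C:8](C)=[O:6])[C:7](=O)c1ccncc1`. Three methyl groups sit on the chain, one each on N2, C4 and C8. C3, in the middle of the chain, carries one hydrogen. O6 sits on C8 and links it to C7, and C7 is a carbonyl carbon whose other substituent is a pyridine ring, attached through the ring carbon opposite the ring nitrogen.

The step drawn here, read from left to right, is a 1,5-shift of an acyl group from oxygen to nitrogen.

In the starting molecule, the five atoms N2, C4, C3, C8 and O6 make an open chain, with one double bond drawn at N2-C4 and another at C3-C8. That makes it an imine at one end and an enol ester at the other, and the acyl carbon C7 is attached at the oxygen end. N2, at the far end, has two neighbours: its methyl carbon and C4. Neither structure carries a formal charge.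

Six bonds change between the two drawings. N2-C7 forms, a new bond at the nitrogen end of the chain. O6-C7 breaks, at the oxygen end. Inside the chain, C4-C3 rises to a double bond and C8-O6 rises to a double bond, while N2-C4 drops to a single bond and C3-C8 drops to a single bond. The carbonyl oxygen on C7, the pyridine ring and the three methyl groups keep their bonds in both drawings.

New in the product: an amide at N2, which now bears its methyl group, C4 and C7; a ketone at C8, with O6 as its carbonyl oxygen; and a carbon-carbon double bond at C4-C3.

In this class one molecule passes through the saddle point; level, geometries and harmonic frequencies: B3LYP-D3(BJ)/def2-SVP; an ideal gas, 298.15 K, 1 atm; barriers count from the reactant at its lowest located minimum. A Gibbs free energy of activation adds to the electronic barrier the changes in zero-point energy, thermal enthalpy and, times minus the temperature, entropy. The barrier goes from 5.2 kcal/mol in electronic energy to 6.6 kcal/mol in free energy: by +1.4 kcal/mol. One molecule keeps its translation and nearly all its rotation: the entropy term alone comes to +2.1 kcal/mol. 96 reactions counted for the class: a median correction of +2.0 kcal/mol, four in five between +1.2 kcal/mol and +2.5 kcal/mol; here it lies inside that range. Among these reactions a correction of +2.0 kcal/mol brought the electronic barrier to the one in free energy, within a margin of 0.8 kcal/mol, in at least four cases in five. This reaction's own sum, 7.2 kcal/mol, misses the computed 6.6 kcal/mol by 0.6 kcal/mol: inside the margin.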